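`C=[C:2](CC(C)N)[CH:6]=[O:9]`

On the board we have an aldehyde group: C6 carries H6 and is double-bonded to O9. C6 sits on C2, and C2 bears a methylene end through its double bond, along with a side chain that runs through a methylene link to a carbon holding a methyl group and an amino group. Written out, the step is `C=[C:2](CC(C)N)[CH:6]=[O:9]>>[O+:9]#[C-:6].C=[CH:2]CC(C)N`. Reading across, C2-H6 forms, while C6-H6 breaks and C2-C6 breaks. Two bonds break and one forms; C6 and O9 leave as carbon monoxide, and what stays behind keeps the methylene end and the side chain, with the former H6 now on C2.

Before we touch any number, let us hear what a forecaster made of these structures. The forecaster reasoned that H6 would have poor orbital overlap as it crossed a breaking bond. It thought that C6 would have to pass through a bent, carbene-like arrangement on its way to carbon monoxide. The forecaster guessed a figure for the barrier from that. The forecaster expected the step to be endothermic, so the transition state should lie late and resemble the products. The forecaster expected C6-H6 to stretch first, and C2-H6 should form afterward as C2 pyramidalizes. The path should run in one stage through a single saddle.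

Now to the calculation, and to how we count: energies are given in electronic energy at B3LYP-D3(BJ)/def2-SVP in the gas phase, unless something else is named, and a barrier is counted from the minimum at the reactant end of the path. For the bonds, bond orders are Wiberg bond orders in the IAO basis.

Where on the path does the transition state lie? The transition state lies at 40% of the stretch of the path in which the bonds change. How high is that saddle? We have a barrier of 91.3 kcal/mol in electronic energy above the minimum at the reactant end of the path at ωB97M-V/def2-TZVP//B3LYP-D3(BJ)/def2-SVP in the gas phase. Right beside it stands a barrier of 90.6 kcal/mol in electronic energy above the minimum at the reactant end of the path at B3LYP-D3(BJ)/def2-SVP in the gas phase. The blind forecast of 76.0 kcal/mol for the barrier in electronic energy above the minimum at the reactant end of the path at B3LYP-D3(BJ)/def2-SVP in the gas phase came out 14.6 kcal/mol too low. Turning to the position of the saddle, the blind forecast that the transition state would be late does not hold: the three forming and breaking bonds have made 21% of their change in bond order at the transition state, on average: by that measure (under 40% early, over 60% late) it is early; where it lies on the way, in per cent of the stretch, is another measure.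

Next our eye goes to H6 and C2-C6: at 49% of the stretch of the path in which the bonds change the electronic energy at B3LYP-D3(BJ)/def2-SVP in the gas phase is 80.0 kcal/mol above the minimum at the reactant end of the path, with C2-H6 at 1.40 Å (bond order 0.34), C6-H6 at 1.20 Å (0.53), C2-C6 at 2.07 Å (0.49). And do the bonds change together or one after the other? C2-H6 reaches half of its change at 53% of the stretch of the path in which the bonds change, C6-H6 reaches half of its change at 52% of that stretch, and C2-C6 reaches half of its change at 48% of that stretch. The blind forecast that C6-H6 would change before C2-H6 along the path stays open: the calculation does not settle it. As for the profile, the forecast that the path would run in one stage holds: the path has a single stage.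

Then we turn to C2-H6 and C6-H6 once again, where at 99% of the stretch of the path in which the bonds change the electronic energy at B3LYP-D3(BJ)/def2-SVP in the gas phase is 22.0 kcal/mol above the minimum at the reactant end of the path, with C2-H6 at 1.08 Å (bond order 0.90), C6-H6 at 2.00 Å (0.04), C2-C6 at 2.48 Å (0.08). The point at 99% of that stretch is not the path's end: its energy stands 10.0 kcal/mol above the minimum at the product end of the path. The calculation gives a reaction energy in electronic energy between the minima at the two ends of the path at B3LYP-D3(BJ)/def2-SVP in the gas phase that comes to 12.0 kcal/mol. This step's reaction energy is better taken from ωB97M-V/def2-TZVP, which on the same geometries gives +5.0 kcal/mol.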